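`C/[N:2]=[N+:7](\C)[N-:5]C1CC1.CO[CH:3]=[CH2:1]`

Five atoms make up the ring I have to follow: N2, N7 and N5 from the one partner, C3 and C1 from the other. I write the step down before anything else: `C/[N:2]=[N+:7](\C)[N-:5]C1CC1.CO[CH:3]=[CH2:1]>>CO[C@H:3]1[N:2](C)[N:7](C)[N:5](C2CC2)[CH2:1]1`. The step drawn here, read from left to right, is a 1,3-dipolar cycloaddition of an azimine to an alkene.

Now I read the structures, one atom at a time. The chain of three nitrogens is `C/[N:2]=[N+:7](\C)[N-:5]C1CC1`, with N7 in the middle carrying the formal positive charge and a methyl group. N2 carries the second methyl group and is double-bonded to N7. N5 carries the formal negative charge and the cyclopropyl group. The other partner is `[CH2:1]=[CH:3]OC`. C3 bears the methoxy group, and C1 is the methylene end of the double bond. The ends of the chain are N2 and N5, and the ends of the alkene are C3 and C1. I pair them as drawn: N2 goes to C3, N5 goes to C1. Two bonds form, N2-C3 and N5-C1, and that closes the ring. C3-C1 drops to a single bond. N2-N7 drops to a single bond too. In the drawn product the three nitrogens are neutral, each with three single bonds. The methoxy group stays on C3 and the cyclopropyl group stays on N5. The transition state is exo, with the methoxy group as the reference group.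

Two things fix how I read the numbers. For the energies, unless something else is named, barriers are counted from the complex of the two partners and given in electronic energy, in the gas phase, at B3LYP-D3(BJ)/def2-SVP. For the bonds, by bond order is meant the Wiberg bond order in the IAO basis.

I keep my eye on N2-C3 and N5-C1 along the path. Computed along it, the point at 4% of the stretch of the path in which the bonds change has an electronic energy at B3LYP-D3(BJ)/def2-SVP in the gas phase of 8.0 kcal/mol above the complex of the two partners, with 2.60 Å for N2-C3 (bond order 0.06), 2.64 Å for N5-C1 (0.05).

Where does the transition state lie? The transition state lies at 50% of the stretch of the path in which the bonds change.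

How high is the barrier? The calculation finds a 17.1 kcal/mol barrier above the complex of the two partners, in electronic energy at B3LYP-D3(BJ)/def2-SVP in the gas phase. Next to it stands a 20.1 kcal/mol barrier above the complex of the two partners, in electronic energy at ωB97M-V/def2-TZVP//B3LYP-D3(BJ)/def2-SVP in the gas phase.

How far have the bond changes come at the transition state? Judged by how far the bond changes have come at the transition state, 39% on average (under 40% early, over 60% late), the transition state is early; the per cent of the stretch says where it lies on the way, which is another measure. Along the path the bonds change in one stage.

Back to N2-C3 and N5-C1 at the transition state. The point at 50% of the stretch of the path in which the bonds change has an electronic energy at B3LYP-D3(BJ)/def2-SVP in the gas phase of 17.1 kcal/mol above the complex of the two partners, with 2.09 Å for N2-C3 (bond order 0.38), 2.14 Å for N5-C1 (0.39). The point at 50% of that stretch is not the path's end: its energy stands 43.9 kcal/mol above the minimum at the product end of the path. The calculation gives a reaction energy that comes to -26.8 kcal/mol between the minima at the two ends of the path, in electronic energy at B3LYP-D3(BJ)/def2-SVP in the gas phase.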